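In `C[N-:4][N+:9]#[C:6]C(F)(F)F.CC(=O)OCC[C:8]#[CH:7]>>CC(=O)OCC[c:8]1[n:4](C)[n:9][c:6](C(F)(F)F)[cH:7]1` two bonds have to be made: C6-C7 and N4-C8. Nothing is drawn as breaking. The step drawn here, read from left to right, is a 1,3-dipolar cycloaddition of a nitrile imine to an alkyne.

Look at what each partner brings. In the left-hand molecule, N4 carries the methyl group and the negative charge, N9 carries the positive charge, and C6 carries the trifluoromethyl group. In the alkyne, C7 is the end carbon with its hydrogen, and C8 carries the two-carbon chain that leads to the ester group. C6-N9 and C7-C8 are both triple bonds as drawn, and both stand inside the new ring of the product, which is made up of N4, N9, C6, C7 and C8.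

The calculation located the saddle point, where the five reacting atoms form a ring, and the minima on both sides at B3LYP-D3(BJ)/def2-SVP in gas phase. Every other level here is a single point on those geometries. How high is the climb to that saddle point? How far does the number differ from one level to the next?

Unless something else is named, an energy here is an electronic energy at B3LYP-D3(BJ)/def2-SVP in the gas phase, and a barrier is counted from the separated molecules. For the climb from the two separate starting materials, the calculation arrives at a barrier in electronic energy above the separated molecules at B3LYP-D3(BJ)/def2-SVP in the gas phase that comes to 0.7 kcal/mol. The whole step, from starting materials to product, carries a -120.2 kcal/mol reaction energy in electronic energy between the separate, relaxed molecules of the two sides at B3LYP-D3(BJ)/def2-SVP in the gas phase. The two partners also have a complex on the way in, and that gives a second place to start counting. From there the climb is a barrier in electronic energy above the complex of the two partners at B3LYP-D3(BJ)/def2-SVP in the gas phase that comes to 10.4 kcal/mol. Counted from the complex of the two partners the barrier in electronic energy at B3LYP-D3(BJ)/def2-SVP in the gas phase is 9.7 kcal/mol higher than counted from the separated molecules. One caution: in a basis of this size each partner borrows the other's basis functions once the two are close, which lowers the complex and the transition state by a few kcal/mol against the separated molecules (basis-set superposition).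

Now the other levels. Take the dispersion term away and keep the basis set, and we have B3LYP/def2-SVP. The saddle point then stands at a barrier in electronic energy above the separated molecules at B3LYP/def2-SVP//B3LYP-D3(BJ)/def2-SVP in the gas phase that comes to 9.0 kcal/mol. At B3LYP-D3(BJ)/def2-SVP, in electronic energy, the D3(BJ) dispersion term lowers the barrier, counted from the separated molecules, by 8.3 kcal/mol. The whole step here carries a -109.7 kcal/mol reaction energy in electronic energy between the separate, relaxed molecules of the two sides at B3LYP/def2-SVP//B3LYP-D3(BJ)/def2-SVP in the gas phase.

Next, put the dispersion term back and change the basis set, which brings us to B3LYP-D3(BJ)/def2-TZVP. The saddle point then stands at a barrier in electronic energy above the separated molecules at B3LYP-D3(BJ)/def2-TZVP//B3LYP-D3(BJ)/def2-SVP in the gas phase that comes to 5.0 kcal/mol. With B3LYP-D3(BJ)/def2-SVP as the reference, B3LYP-D3(BJ)/def2-TZVP//B3LYP-D3(BJ)/def2-SVP gives a barrier, counted from the separated molecules, that is 4.3 kcal/mol higher, in electronic energy in the gas phase. For the whole step the calculation has a -109.3 kcal/mol reaction energy in electronic energy between the separate, relaxed molecules of the two sides at B3LYP-D3(BJ)/def2-TZVP//B3LYP-D3(BJ)/def2-SVP in the gas phase.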